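`COC(=O)[N-:3]/[N+:1](C)=[N:4]/C.FC(F)(F)[C:2]#[C:6]C(F)(F)F>>COC(=O)[N:3]1[N:1](C)[N:4](C)[C:2](C(F)(F)F)=[C:6]1C(F)(F)F`

`C/[N:4]=[N+:1](\C)[N-:3]C.FC(F)(F)[C:2]#[C:6]C(F)(F)F>>C[N:4]1[N:1](C)[N:3](C)[C:6](C(F)(F)F)=[C:2]1C(F)(F)F`

Each of the two reactions drawn here, read from left to right, is a 1,3-dipolar cycloaddition of an azimine to an alkyne.

Same in both: the alkyne partner, with a trifluoromethyl group on each of C2 and C6 and the triple bond C2-C6 between them, and the azimine core, a chain of three nitrogens, N4, N1 and N3. N1 is the middle nitrogen; it carries a methyl group and the formal positive charge. N4 carries a methyl group too and is double-bonded to N1. N3 is the other end of the chain, with the formal negative charge. Two bonds form in both members: N4-C2 and N3-C6. No bond breaks in either drawing. N4-N1 drops to a single bond, and C2-C6 is drawn as a double bond in the products.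

Now the one difference, the group on N3. In the methoxycarbonyl member, N3 is bonded to the carbonyl carbon of a methoxycarbonyl group; in the methyl member, N3 is bonded to a methyl group. In each case the group sits directly on a reacting atom, the nitrogen that takes up the new bond N3-C6.

The products: each is a neutral ring of five atoms, N3, N1, N4, C2 and C6, three nitrogens in a row closed by the two carbons. The trifluoromethyl groups stay on C2 and C6, the methyl groups stay on N1 and N4, and N3 keeps its group from the reactant.

The energies at both levels rest on the geometries optimised at B3LYP-D3(BJ)/def2-SVP; a gap is called only where it is larger than 1.0 kcal/mol; the barriers are given in electronic energy, in the gas phase; both members' barriers are counted from the separated molecules.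

The methoxycarbonyl member comes to a barrier of 6.2 kcal/mol at M06-2X/def2-TZVP, the methyl member to one of 12.7 kcal/mol: the two lie 6.5 kcal/mol apart, and the methoxycarbonyl member has the lower barrier.

The barriers at ωB97M-V/def2-TZVP are 5.2 kcal/mol for the methoxycarbonyl member and 12.8 kcal/mol for the methyl member; the methoxycarbonyl member's is the lower by 7.6 kcal/mol.

Between M06-2X/def2-TZVP and ωB97M-V/def2-TZVP the two barriers move by -1.0 kcal/mol (the methoxycarbonyl member) and +0.1 kcal/mol (the methyl member); taken as the methyl member's barrier less the methoxycarbonyl member's, the gap is +6.5 kcal/mol at M06-2X/def2-TZVP and +7.6 kcal/mol at ωB97M-V/def2-TZVP, a move of 1.1 kcal/mol.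

For the 570 pairs counted in this class, which 377 reactions make up, the median size of a barrier's move is 1.0 kcal/mol, that of a gap's move 0.4 kcal/mol; 0.8 kcal/mol or less is the move of eight gaps in ten; counted over the 402 pairs whose gap is called at M06-2X/def2-TZVP: the same order at ωB97M-V/def2-TZVP in 358, the other order in none, too close to call in 44; this pair is one of those counted.

With a further pair of the class in view, the gap at ωB97M-V/def2-TZVP is usually found within 0.8 kcal/mol of the gap at M06-2X/def2-TZVP; the barriers themselves move at least twice as far: 1.0 kcal/mol in the median against 0.4 kcal/mol; the 0.8 kcal/mol comes from the spread of the gaps' moves and says nothing of the error of either level.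

Here the gap moves by 1.1 kcal/mol, which is beyond the allowance of 0.8 kcal/mol; the pair's order holds: the methoxycarbonyl member has the lower barrier at M06-2X/def2-TZVP and at ωB97M-V/def2-TZVP.

How often such an estimate holds was counted on some computed cases of the class; for further cases it may hold less often.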